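The question is how high the barrier of the step `c1(ccc(F)cc1)-c1nc2c(cccc2)nc1-c1cc(ncc1)N([C@H](C)CC)[C:6](=[O:7])[O:2][C:3](C)([CH3:1])C>>c12ccccc2nc(c(n1)-c1ccnc(c1)N([C:6]([OH:7])=[O:2])[C@@H](CC)C)-c1ccc(F)cc1.[C:3](=[CH2:1])(C)C` is, and what lengths O7-H1 and C1-H1 have at the saddle point.

On first sight of the structures the forecaster pictured a single concerted event in which O7 would reach around to H1 while O2-C3 would break. It reasoned that the tertiary carbon C3 would stabilise positive charge well. The forecaster expected O2-C3 to stretch ahead of the hydrogen transfer. It judged the carbamate a reasonably good leaving group. It also reasoned that donation from the nitrogen would make O7 fairly basic. The forecaster thought that this basicity would help O7 pull the proton from the methyl group. The pyridyl ring should compete for the nitrogen lone pair and lower that basicity, but it should also make the leaving group better, and the forecaster judged that the two effects would largely cancel. It argued from comparable tertiary ester eliminations and judged carbamates a little easier than simple esters. The forecaster expected the hydrogen transfer to be incomplete at the transition state, with H1 somewhat closer to C1 than to O7.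

The reaction is a loss of isobutene from a tert-butyl carbamate. In the reactant, C3 bears C1 and two further methyl groups, and O2 joins C3 to C6. The nitrogen on C6 carries a secondary butyl group and a pyridine ring. As drawn, O7-H1 forms, and the two bonds O2-C3 and C1-H1 break. C6-O7 becomes a single bond, C6-O2 becomes double and C3-C1 rises to a double bond. The products are `c1c(N(C(=O)O)[C@@H](CC)C)nccc1-c1c(-c2ccc(cc2)F)nc2ccccc2n1` and `CC(C)=C`.

The energies and coordinates were taken from a neural network potential, OrbMol v2. The potential aims to copy ωB97M-V with def2-TZVPD. A small network taught on like steps at the potential's target DFT level adjusted the electronic energies and left the geometries unchanged. Gas-phase electronic energy is meant, measured from the reactant-side minimum. The calculation gives an activation barrier of 42.3 kcal/mol. The blind forecast of 39.0 kcal/mol for the barrier proved 3.3 kcal/mol too low. This step has an 11.5 kcal/mol reaction energy, from one end of the path to the other, with the products together as one complex. A single initial conformer stands behind the barrier.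

Now the geometry and the bonding of the transition state. GFN2-xTB gave the bond orders, of Wiberg's kind. For the heavy-atom cleavage, the reactant has O2-C3 at 1.46 Å in the path's first minimum. The transition state shows O2-C3 at 2.13 Å in the transition structure and a bond order of 0.23 for O2-C3. Around the reacting atoms the optimised structure has a bond order of 1.34 for C6-O7, a bond order of 1.42 for C6-O2 and a bond order of 1.36 for C3-C1.

The hydrogen comes next, on its carbon side. The reactant has a C1-H1 separation of 1.09 Å at the reactant end of the path. At the transition state the same bond shows a bond order of 0.53 for C1-H1 in the transition state and C1-H1 at 1.27 Å at the transition state. The guess of 1.28 Å for C1-H1 proved 0.01 Å too long.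

On the oxygen side, the product has an O7-H1 separation of 0.98 Å at the product end of the path. The transition state carries a bond order of 0.30 for O7-H1 in the transition structure and O7-H1 at 1.37 Å in the transition structure. The guess of 1.36 Å for O7-H1 was 0.01 Å too short. The electronic energies contain no zero-point energy, and a hydrogen moves in this step.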